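Exam question: describe how the step joining a nitrile oxide and an alkyne runs along its path, where its transition state lies and how high its barrier is.

The nitrile oxide is `CC(C)[C:4]#[N+:5][O-:6]`. Its C4 carries an isopropyl group and is joined by a triple bond to N5; N5 bears the formal positive charge and is joined by a single bond to O6, which bears the formal negative charge and has no other neighbour. The alkyne is `CC[C:8]#[C:1]C`. C8 and C1 are the two carbons of its triple bond: C8 carries an ethyl group and C1 a methyl group. Neither alkyne carbon carries hydrogen. The drawn product is `CC[c:8]1[c:4](C(C)C)[n:5][o:6][c:1]1C`. It holds a ring of five atoms, running C8, C4, N5, O6, C1 and back to C8, with the isopropyl group still on C4, the ethyl group still on C8 and the methyl group still on C1. Both formal charges are gone. Reading the two sides against each other, two bonds form: C4-C8 joins the carbon with the isopropyl group to the carbon with the ethyl group, and O6-C1 joins the oxygen to the carbon with the methyl group. Nothing is drawn as breaking. C4-N5 and C8-C1, triple bonds on the left, are bonds of the ring on the right.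

The step drawn here, read from left to right, is a 1,3-dipolar cycloaddition of a nitrile oxide to an alkyne.

What follows is electronic energy at B3LYP-D3(BJ)/def2-SVP in the gas phase, with each barrier counted from the complex of the two partners, wherever nothing else is named. The bond orders are of Wiberg's kind, in the IAO basis.

Along the path, C4-C8 and O6-C1 are the bonds to watch. Where does the transition state lie? The transition state lies at 24% of the stretch of the path in which the bonds change. With the eye on C4-C8 and O6-C1 there, at 24% of the stretch of the path in which the bonds change, the electronic energy at B3LYP-D3(BJ)/def2-SVP in the gas phase is 18.6 kcal/mol above the complex of the two partners, with C4-C8 at 2.24 Å (bond order 0.26), O6-C1 at 2.35 Å (0.19).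

How high is the barrier? The climb comes out as an 18.6 kcal/mol barrier in electronic energy above the complex of the two partners at B3LYP-D3(BJ)/def2-SVP in the gas phase. Beside it stands a 21.4 kcal/mol barrier in electronic energy above the complex of the two partners at ωB97M-V/def2-TZVP//B3LYP-D3(BJ)/def2-SVP in the gas phase.

Is this transition state early or late? At the transition state the two forming bonds stand, on average, at 19% of their change in bond order; under 40% counts as early and over 60% as late, so it is early; the per cent of the stretch measures something else, the place on the way. Along the path the bonds change in one stage.

Taking C4-C8 and O6-C1 once again, at 99% of the stretch of the path in which the bonds change, the electronic energy at B3LYP-D3(BJ)/def2-SVP in the gas phase is 57.9 kcal/mol below the complex of the two partners, with C4-C8 at 1.50 Å (bond order 1.16), O6-C1 at 1.43 Å (1.06). From the point at 99% of that stretch the energy has 15.1 kcal/mol yet to fall to the minimum at the product end of the path. Over the whole path the calculation finds a -73.0 kcal/mol reaction energy in electronic energy between the minima at the two ends of the path at B3LYP-D3(BJ)/def2-SVP in the gas phase.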